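`FC(F)(F)/[CH:9]=[CH:3]/CCC/[CH:8]=[CH:4]/[C:2](Cl)=[CH2:1]`

The structures as drawn come first. A trifluoromethyl group sits on C9, and its neighbour across the double bond is C3. A chlorine sits on C2, between the methylene end C1 and C4. C4 is joined to C8, and a tether of three methylene carbons links C8 to C3. The reaction as drawn is `FC(F)(F)/[CH:9]=[CH:3]/CCC/[CH:8]=[CH:4]/[C:2](Cl)=[CH2:1]>>FC(F)(F)[C@H:9]1[CH2:1][C:2](Cl)=[CH:4][C@H:8]2CCC[C@@H:3]21`.

As drawn, from left to right, this step is an intramolecular Diels-Alder reaction.

Two bonds form, C1-C9 and C8-C3. C2-C4 rises to a double bond, while C1-C2, C4-C8 and C9-C3 each drop to a single bond. The product as drawn holds a six-membered ring fused to a five-membered ring.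

From these structures one would expect the tether to decide a good deal. The forecaster reasoned that the short tether would hold C8 and C3 near each other, and that C1 and C9 would have to swing together. It expected the trifluoromethyl group to pull electron density toward itself and to leave C3 as the readier carbon. On that reasoning, C8-C3 should change before C1-C9 along the path. The forecaster still expected a single saddle with no intermediate, so the path should run in one stage. The transition state should sit roughly midway between the two ends. The forecaster thought that the trans arrangement would demand an awkward fold of the tether and that the chlorine would offer little help, and both should push the barrier up.

Now the path itself. For the energies that come, unless something else is named, barriers are counted from the minimum at the reactant end of the path and given in electronic energy, in the gas phase, at B3LYP-D3(BJ)/def2-SVP. By bond order is meant the Wiberg bond order in the IAO basis, by charge the IAO charge.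

The pairs to watch are C1 with C9 and C8 with C3: at 24% of the stretch of the path in which the bonds change, the electronic energy at B3LYP-D3(BJ)/def2-SVP in the gas phase is 15.7 kcal/mol above the minimum at the reactant end of the path, with C1-C9 at 2.55 Å (bond order 0.12), C8-C3 at 2.45 Å (0.13).

Where does the transition state lie? The transition state is reached at 47% of the stretch of the path in which the bonds change. The blind forecast that the transition state would be central does not hold: early or late is judged here by the bond orders: on average the two forming bonds have come 35% of their way at the transition state (early under 40%, late over 60%), which makes it early; the place on the way, in per cent of the stretch, is a second measure.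

Do C1-C9 and C8-C3 change one after the other? The blind forecast that C8-C3 would change before C1-C9 along the path does not hold: along the path C1-C9 and C8-C3 change together. Bond by bond, C1-C9 has made half of its change by 56% of the stretch of the path in which the bonds change, and C8-C3 has made half of its change by 56% of that stretch. At the saddle point itself, C1-C9 and C8-C3 are about equally far along at the transition state.

Concerning the course of the whole profile, the blind forecast that the path would run in one stage holds: the path runs in one stage.

Next, C1-C9 and C8-C3 are the bonds to read again: at 96% of the stretch of the path in which the bonds change, the electronic energy at B3LYP-D3(BJ)/def2-SVP in the gas phase is 16.5 kcal/mol below the minimum at the reactant end of the path, with C1-C9 at 1.72 Å (bond order 0.91), C8-C3 at 1.66 Å (0.91).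

The path goes on beyond the point at 96% of that stretch: the energy there is still 21.2 kcal/mol above the minimum at the product end of the path. The calculation finds a reaction energy that comes to -37.7 kcal/mol between the minima at the two ends of the path, in electronic energy at B3LYP-D3(BJ)/def2-SVP in the gas phase.

How high is the barrier? The calculation gives a barrier of 24.3 kcal/mol above the minimum at the reactant end of the path, in electronic energy at ωB97M-V/def2-TZVP//B3LYP-D3(BJ)/def2-SVP in the gas phase, beside a barrier of 20.0 kcal/mol above the minimum at the reactant end of the path, in electronic energy at B3LYP-D3(BJ)/def2-SVP in the gas phase. The blind forecast of 27.0 kcal/mol for the barrier in electronic energy above the minimum at the reactant end of the path at B3LYP-D3(BJ)/def2-SVP in the gas phase came out 7.0 kcal/mol too high.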